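`[CH:4]#[N+:7][CH2-:1].CCOC(=O)[CH:5]=[C:2](C)C>>CCOC(=O)[C@H:5]1[CH2:1][N:7]=[CH:4][C:2]1(C)C`

`[CH:4]#[N+:7][CH2-:1].COC(OC)[CH:5]=[C:2](C)C>>COC(OC)[C@@H:5]1[CH2:1][N:7]=[CH:4][C:2]1(C)C`

As drawn, from left to right, either reaction is a 1,3-dipolar cycloaddition of a nitrile ylide to an alkene.

The one change between the two structures is the group on C5. The ethoxycarbonyl member carries an ethyl ester there, and the dimethoxymethyl member carries a dimethyl acetal, a carbon with one hydrogen and two methoxy groups. Everything else in the two drawings is identical, apart from the configuration drawn at C5 in the products, which is arbitrary, as each reaction gives both enantiomers. The nitrile ylide is the same small molecule in both reactions, a chain of three atoms: C4 is a terminal carbon with one hydrogen, triply bonded to the positively charged N7, and C1 is a methylene end with the negative charge. The alkene partner has its double bond between C2 and C5. C2 carries two methyl groups, and C5 carries one hydrogen and the varied group. In each reaction two bonds form: C4-C2 forms and C1-C5 forms. No bond breaks. C2-C5 drops to a single bond, and the triple bond of the ylide ends up as a carbon-nitrogen double bond. The varied group sits directly on a reacting atom, C5, one end of the new C1-C5 bond. Each product is a cyclic imine, a five-membered ring of C5, C1, N7, C4 and C2, with two methyl groups on C2 and the ester or the acetal on C5.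

Both members' barriers are counted from the separated molecules; no lower barrier is named where the two lie within 1.0 kcal/mol; no structure is optimised anew for the other kind of energy: geometries and harmonic frequencies are those of B3LYP-D3(BJ)/def2-SVP; all barriers here come from one level, B3LYP-D3(BJ)/def2-SVP, in the gas phase; a zero-point-corrected energy holds the electronic energy and the zero-point energy of the harmonic vibrations.

The ethoxycarbonyl member comes to a barrier of 2.3 kcal/mol in electronic energy, the dimethoxymethyl member to one of 5.2 kcal/mol, a gap of 2.9 kcal/mol with the ethoxycarbonyl member as the lower.

In the zero-point-corrected energy one finds a barrier of 3.7 kcal/mol for the ethoxycarbonyl member and of 6.6 kcal/mol for the dimethoxymethyl member: the ethoxycarbonyl member has the lower barrier, by 2.9 kcal/mol.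

From electronic energy to the zero-point-corrected energy the ethoxycarbonyl member's barrier moves by +1.4 kcal/mol and the dimethoxymethyl member's by +1.4 kcal/mol; the gap, the dimethoxymethyl member's barrier less the ethoxycarbonyl member's, stays at +2.9 kcal/mol: unchanged to the tenth.

With 128 pairs of 130 reactions of this class counted, 1.3 kcal/mol is the median size of a barrier's move and 0.2 kcal/mol that of a gap's; eight of ten gaps move by 0.4 kcal/mol or less; of the 94 pairs with a called gap in electronic energy the order is the same in the zero-point-corrected energy for 93, the other way round for none and too close to call for 1; the class's count takes in this pair too.

Should a further pair of this class come up, the gap in electronic energy carries over to the zero-point-corrected energy as it is, within 0.4 kcal/mol in eight cases of ten; a barrier by itself moves by 1.3 kcal/mol in the median, at least twice as far as a gap (0.2 kcal/mol); none of these numbers says how accurate the harmonic treatment is.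

For this pair the gap's move is 0.0 kcal/mol: within the 0.4 kcal/mol that covers eight cases of ten; and the order stands: the lower barrier is the ethoxycarbonyl member's in electronic energy and in the zero-point-corrected energy.

How often such an estimate holds was counted on some computed cases of the class; for further cases it may hold less often.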